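The ring of atoms in which the bonds change has six members at the saddle point, and the step that passes through it is drawn as `C[C:2](=[O:6])[O:7][CH2:1][CH2:8]CCl>>C[C:2]([OH:6])=[O:7].ClC[CH:8]=[CH2:1]`. The step drawn here, read from left to right, is an ester pyrolysis (syn elimination of an acid from a carboxylic or carbonic ester). Going round the ring, the reacting atoms run from C2 to O6, from O6 to H8, from H8 to C8, from C8 to C1, from C1 to O7 and from O7 back to C2.

The single reactant, `C[C:2](=[O:6])[O:7][CH2:1][CH2:8]CCl`, is an acetate ester with a chain of three carbons on its alkoxy oxygen, and that chain ends in a chlorine atom. Two molecules come out of the step: acetic acid, `C[C:2](=[O:7])[OH:6]`, and allyl chloride, `[CH2:1]=[CH:8]CCl`. In the reactant, C2 is the carbonyl carbon, O6 is its doubly bonded oxygen, and O7 is the singly bonded oxygen that links C2 to the chain at C1. C8 is the neighbouring chain carbon, and H8 is one of the two hydrogens on it.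

One bond forms: H8-O6, the oxygen-hydrogen bond of the acid. Two bonds break: H8-C8, which takes the hydrogen off the chain, and C1-O7, which takes the chain off the ester oxygen. Three further bonds change their order. C8-C1 rises to a double bond, the alkene of allyl chloride. O7-C2 rises to a double bond. C2-O6 drops to a single bond. The two oxygens thus trade roles as drawn: O6 ends as the hydroxyl oxygen of the acid, and O7 ends as its carbonyl oxygen.

The reacting atoms bear few groups. C1 carries two hydrogens besides O7 and C8, and in the product it is the methylene end of the alkene. C8 carries the chloromethyl group, which stands next to the ring and outside it, and in the product this group is attached to the inner alkene carbon. The chlorine atom is joined to the chloromethyl carbon, and that carbon is joined to C8. C2 carries a methyl group, which stays on it on both sides of the arrow.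

Counted from the minimum at the reactant end of the path, the energies are electronic, at B3LYP-D3(BJ)/def2-SVP in the gas phase; how far a bond has come is measured by the share made of its change in Wiberg bond order from end to end of the path. 48.5 kcal/mol is the barrier, +14.8 kcal/mol the reaction energy. At the saddle point H8-O6 measures 1.23 Å (bond order 0.42), H8-C8 measures 1.39 Å (bond order 0.40) and C1-O7 measures 1.93 Å (bond order 0.42). The 40 steps of its class, computed alike, have a median of 53% for how far the three forming and breaking bonds have come at the saddle point, and eight of ten lie between 51% and 55%; here it is 55% on the mean: this step lies at the upper edge of that span. These steps split at their median reaction energy, +10.4 kcal/mol: the less uphill half has its saddle points at a median of 52%, the other half at 54%: in this class the two halves do not part clearly; this step is of the more uphill half. From class to class: of the 67 classes computed alike, the third whose median reaction energies are the most downhill (-108.7 kcal/mol to -36.2 kcal/mol) has its classes' saddle points at a median of 25%, the middle third 38%, the third at the uphill end (-15.5 kcal/mol to +29.5 kcal/mol) 49%; this step's class, at +10.4 kcal/mol, is of the last third; for related steps textbooks know this direction, the more downhill the earlier the saddle point, as the Hammond postulate.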